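The forecaster thought of a cycloaddition on seeing the two structures, with the six-membered ring as the four-atom part and the carbon-carbon double bond as the two-atom part. So what are you looking at? Partner A is `C[c:3]1[n:4][n:9][cH:2][n:7][n:8]1`, which bears C2, C3, N4, N7, N8 and N9, and partner B is `[CH2:10]=[C:11](C)COC`, which bears C10 and C11. The ring of partner A holds four nitrogens and two carbons, with a methyl group on C3 and a hydrogen on C2. In partner B, C10 is a methylene end, and C11 carries a methyl group and a methoxymethyl group. Two bonds form across the ring, C3-C11 and C2-C10, and the product is a bridged bicycle with two bridges of two nitrogens each. C11-C10 drops to a single bond, as do C3-N8, C3-N4, N7-C2 and N9-C2, while N8-N7 and N4-N9 gain double-bond character.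

What height of barrier should you reckon with? The forecaster reasoned that the ring with its four nitrogens would be a strong electron acceptor and that the alkene would be a reasonable donor. It reasoned that the methyl group on C3 would make the ring a slightly weaker acceptor, and that this would put the barrier a bit above that of the unsubstituted ring.

And the two new bonds? The forecaster argued that they would differ. It reasoned that unsubstituted C2 meeting the methylene end C10 would be the open pairing, and that this bond would be the shorter of the two. It reasoned that the methyl group on C3 and the two substituents on C11 would keep the other bond long. The forecaster concluded that bond formation would be partly advanced at the saddle point, and that the transition state would be central between reactant and product.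

Now to the calculation. The path runs in one stage. One convention before the energies: the level is ωB97M-V/def2-TZVP//B3LYP-D3(BJ)/def2-SVP in the gas phase and the energies are given in electronic energy, unless something else is named; a barrier is counted from the complex of the two partners. How high is the pass? From the optimised structures the calculation gives a 20.5 kcal/mol barrier in electronic energy above the complex of the two partners at ωB97M-V/def2-TZVP//B3LYP-D3(BJ)/def2-SVP in the gas phase. The blind forecast of 19.0 kcal/mol for the barrier in electronic energy above the complex of the two partners at ωB97M-V/def2-TZVP//B3LYP-D3(BJ)/def2-SVP in the gas phase was 1.5 kcal/mol too low, which counts as a hit. The step as a whole carries a -16.4 kcal/mol reaction energy in electronic energy between the minima at the two ends of the path at ωB97M-V/def2-TZVP//B3LYP-D3(BJ)/def2-SVP in the gas phase.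

What does it cost to bend the two molecules into their saddle-point shapes? The electronic distortion energy of partner B at B3LYP-D3(BJ)/def2-SVP in the gas phase, 12.7 kcal/mol, is smaller than that of partner A, 20.7 kcal/mol. Against that stands an electronic interaction energy of -22.3 kcal/mol between the two distorted partners at the transition state at B3LYP-D3(BJ)/def2-SVP in the gas phase. Which pair of frontier orbitals stands closest? The gap from the HOMO of partner A to the LUMO of partner B at B3LYP-D3(BJ)/def2-SVP, 6.7 eV, is larger than the gap from the HOMO of partner B to the LUMO of partner A at B3LYP-D3(BJ)/def2-SVP, 4.0 eV.

For what comes next, by bond order is meant the Wiberg bond order in the IAO basis, by charge the IAO charge, at B3LYP-D3(BJ)/def2-SVP. Which way does the charge go? Partner B has given up 0.15 e of charge at the transition state, and partner A has taken up 0.15 e of charge at the transition state. At the methylene end you find -0.32 e on C10 at the reactant end of the path, and then -0.27 e on C10 at the transition state. At the ring carbon with the methyl group you find 0.23 e on C3 at the reactant end of the path, and then 0.17 e on C3 at the transition state.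

Now take the two forming bonds one at a time. The optimised saddle point has a C2-C10 distance of 2.02 Å, against a C2-C10 distance of 1.55 Å at the product end of the path. The blind forecast of 2.15 Å for C2-C10 at the transition state was 0.13 Å too long, which counts as a hit. The other bond comes to a C3-C11 distance of 2.33 Å, against a C3-C11 distance of 1.60 Å at the product end of the path. The blind forecast of 2.45 Å for C3-C11 at the transition state was 0.12 Å too long, which counts as a hit.

How far have the bonds come? The forming pair shows C3-C11 with a bond order of 0.29 and C2-C10 with a bond order of 0.44. The double bond of partner B stands at C11-C10 with a bond order of 1.45. The two nitrogen pairs of the ring show N8-N7 with a bond order of 1.60 and N4-N9 with a bond order of 1.61. C3-C11 has covered 32% of the way to its product bond order, and C2-C10 has covered 46% of the way to its product bond order. On average the two forming bonds stand at 39% of their change in bond order. The blind forecast that the transition state would be central does not hold: the saddle point is early.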